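Start with what you can read off the drawing, the groups on and next to the reacting atoms: `CC(C)[N+:5]([BH3-:6])=[CH2:8]>>CC(C)[N:5]([BH2:6])[CH3:8]`. As drawn, from left to right, this step is a hydride shift from boron to carbon in the Lewis adduct of a borane and an imine. The step starts from the Lewis adduct of the borane and the imine, and the B-N bond stays; the saddle point and the path are computed here for that adduct alone, in the gas phase. What do you see on the left? N5 carries an isopropyl group and a formal positive charge, and it is double-bonded to C8, a methylene end. B6 is bonded to N5, holds three hydrogens, H6 among them, and carries a formal negative charge. Which bonds change? B6-H6 breaks and H6-C8 forms, while C8-N5 drops to a single bond. And what do you have on the right? C8 is now a methyl group on N5, with H6 one of its three hydrogens, B6 holds two hydrogens, and neither N5 nor B6 carries a formal charge. The zero of every barrier is the reactant at its lowest located minimum; the level is B3LYP-D3(BJ)/def2-SVP throughout, and the kind of energy is electronic; a solvent model enters by single points alone, on the geometries optimised in the gas phase. For this step a barrier of 30.0 kcal/mol in the gas phase stands beside one of 31.8 kcal/mol in a conductor-like polarizable continuum model of toluene: a change of +1.8 kcal/mol. Across the 108 steps counted in this class, the same change of medium shifts the barrier by +1.4 kcal/mol in the median, and by +1.0 kcal/mol to +1.8 kcal/mol in eight of ten; this step belongs to those counted and lies at the upper edge of that span. For a further step that belongs to this class, add 1.4 kcal/mol to its barrier in the gas phase to estimate the one in the conductor-like model of toluene, in most cases within 0.4 kcal/mol, the farthest that the span runs from its median; what the margin covers is the shift's spread among the counted steps, not a model's error. For the step at hand, 30.0 kcal/mol plus 1.4 kcal/mol gives 31.4 kcal/mol; the barrier computed in the conductor-like model of toluene is 31.8 kcal/mol; the two lie 0.4 kcal/mol apart, inside the margin; the barrier in the gas phase, left as it is, lies 1.8 kcal/mol from the value computed in the conductor-like model of toluene.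

How often such an estimate holds was counted on some computed cases of the class; for further cases it may hold less often.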